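The forecaster thought first of the ring as a whole: it reasoned that joining two carbons across a five-membered heteroaromatic ring would cost the delocalized pi system. The reactant `N[c:7]1[n:8][c:4](N)[c:6](N)[nH]1` carries three amino groups, one on each ring carbon, and the product `N[C:4]1=[N:8][C:7]2(N)N[C:6]12N` holds the same atoms in a bicyclic frame. C7 and C6 stand on either side of the ring nitrogen that bears the hydrogen. When the C7-C6 bond forms, these two carbons and that nitrogen make a ring of three atoms, while C4, N8, C7 and C6 make a ring of four atoms that shares the new bond with it.

From these structures the forecaster argued that the fused small rings would add to the cost of the lost delocalization. The forecaster judged that the amino groups could ease the barrier somewhat, and it reasoned that they would not alter the character of the step. The forecaster assumed a product lying high above the reactant, and it inferred that the transition state should be late. The C7-C6 separation was expected to have closed toward a stretched single bond at that point. The barrier was expected to be of the size of the energy needed to disrupt a whole ring of this kind.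

Geometry is the natural place to begin with the calculation. It gives a C7-C6 distance of 1.74 Å at the transition state, to be set beside a C7-C6 distance of 1.49 Å at the product end of the path. How much bonding this contact carries is a matter of bond orders; bond orders are Wiberg bond orders in the IAO basis and charges are IAO charges, at B3LYP-D3(BJ)/def2-SVP. On that scale the calculation gives a bond order of 0.52 for C7-C6 at the transition state, and C7-C6 has covered 55% of the way to its product bond order. The other ring bonds that take part show a bond order of 1.03 for C6-C4, a bond order of 1.53 for C4-N8 and a bond order of 0.98 for C7-N8. As for the course of these changes, along the path the bonds change in one stage. The two carbons that join can also be described by their charges. The calculation gives C7 with a charge of 0.30 e at the reactant end of the path and C6 with a charge of 0.03 e. At the saddle point it gives C7 with a charge of 0.41 e at the transition state and C6 with a charge of -0.08 e.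

The energies need a convention: energies are given in electronic energy at M06-2X/def2-TZVP//B3LYP-D3(BJ)/def2-SVP in the gas phase, unless something else is named, and a barrier is counted from the minimum at the reactant end of the path. The calculation gives a barrier of 77.4 kcal/mol in electronic energy above the minimum at the reactant end of the path at M06-2X/def2-TZVP//B3LYP-D3(BJ)/def2-SVP in the gas phase. For the step from end to end it gives a reaction energy of 67.9 kcal/mol in electronic energy between the minima at the two ends of the path at M06-2X/def2-TZVP//B3LYP-D3(BJ)/def2-SVP in the gas phase.

The verdicts can now be taken item by item. On the height of the saddle point, the blind forecast of 75.0 kcal/mol for the barrier in electronic energy above the minimum at the reactant end of the path at M06-2X/def2-TZVP//B3LYP-D3(BJ)/def2-SVP in the gas phase came out 2.4 kcal/mol too low. On the new bond, the blind forecast of 1.85 Å for C7-C6 at the transition state came out 0.11 Å too long, which counts as a hit. On the place of the saddle point along the path, the blind forecast that the transition state would be late does not hold: the saddle point is central.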